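`C[N+:6]([B-:2](F)(F)[CH2:1][C:3](C(F)(F)F)=[CH2:7])=[CH2:4]>>C[N:6]([B:2](F)F)[CH2:4][CH2:7][C:3](C(F)(F)F)=[CH2:1]`

`C[N+:6]([B-:2](F)(F)[CH2:1][C:3](c1cccc(C#N)c1)=[CH2:7])=[CH2:4]>>C[N:6]([B:2](F)F)[CH2:4][CH2:7][C:3](c1cccc(C#N)c1)=[CH2:1]`

The two reactions shown share their class: either one, taken from left to right as drawn, is a transfer of the allyl group from boron to the imine carbon within the adduct of an allylborane with an imine, over a ring of six, giving an aminoborane.

One group separates the two reactions: the group on C3 is trifluoromethyl in the trifluoromethyl member and 3-cyanophenyl in the 3-cyanophenyl member. On the left-hand side of each reaction stands a single molecule in which B2 carries two fluorine atoms, a formal negative charge and the methylene carbon C1, and is bonded to N6. N6 carries a formal positive charge, a methyl group and a double bond to the methylene carbon C4. C1 is joined to C3, and C3 is joined by a double bond to the terminal methylene carbon C7. The right-hand side is again a single molecule, now with no formal charges and with a three-coordinate B2. In both members the right-hand side has a new bond, C7-C4, which links N6, C4, C7 and C3 in a chain. The bond C1-B2 is gone, and C1 is a terminal methylene carbon. C3-C1 rises to a double bond, C7-C3 drops to a single bond, and N6-C4 drops to a single bond. On each side the varied group is bonded directly to C3, an atom whose bonds change. In the trifluoromethyl member the atom attached to C3 is the carbon bearing three fluorine atoms. In the 3-cyanophenyl member it is a carbon of the phenyl ring, and the cyano group stands on that ring, meta to the attachment.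

Reactants and products keep the structures optimised at B3LYP-D3(BJ)/def2-SVP, at whichever level their energy is computed; two reaction energies within 1.0 kcal/mol of each other are too close to call; otherwise the more negative one is named as the lower; the four reaction energies are electronic energies, computed for the gas phase; right-hand side less left-hand side, taken between the reactant and the product, each at its lowest located minimum: that is either member's reaction energy.

For the reaction energy at B3LYP-D3(BJ)/def2-SVP the calculation returns -21.4 kcal/mol for the trifluoromethyl member and -24.0 kcal/mol for the 3-cyanophenyl member; the two differ by 2.6 kcal/mol, with the 3-cyanophenyl member the lower.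

At ωB97M-V/def2-TZVP, -21.9 kcal/mol is computed as the reaction energy of the trifluoromethyl member, -23.8 kcal/mol as that of the 3-cyanophenyl member, so that the 3-cyanophenyl member lies 1.9 kcal/mol lower.

Subtracting the trifluoromethyl member's reaction energy from the 3-cyanophenyl member's gives the energy of a formal exchange: the 3-cyanophenyl member's reaction forwards, the trifluoromethyl member's backwards.

On going from B3LYP-D3(BJ)/def2-SVP to ωB97M-V/def2-TZVP the reaction energy of the trifluoromethyl member shifts by -0.5 kcal/mol, the one of the 3-cyanophenyl member by +0.2 kcal/mol: the difference goes from -2.6 kcal/mol to -1.9 kcal/mol, a change of 0.7 kcal/mol.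

In this class, where 182 pairs of 134 reactions are counted, 0.6 kcal/mol is the median size of a difference's change, 0.6 kcal/mol that of a reaction energy's shift; in eight pairs out of ten the change is 1.0 kcal/mol or less; ranking is possible at B3LYP-D3(BJ)/def2-SVP for 102 pairs: at ωB97M-V/def2-TZVP the ranking comes out the same in 89, opposite in none, too close to call in 13; the pairs counted for the class include this pair.

Given a further pair from this class, take the difference at ωB97M-V/def2-TZVP to be its value at B3LYP-D3(BJ)/def2-SVP: within 1.0 kcal/mol of that value eight times out of ten; in 89 of the 102 ranked pairs the lower member stays the same; for a single reaction energy the median shift, 0.6 kcal/mol, is not above the 0.6 kcal/mol by which a difference changes; the 1.0 kcal/mol reflects how the differences scatter, not how accurate either level is.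

This pair: a change of 0.7 kcal/mol in the difference, within the 1.0 kcal/mol that covers eight pairs in ten; and the 3-cyanophenyl member keeps the lower reaction energy from B3LYP-D3(BJ)/def2-SVP to ωB97M-V/def2-TZVP.

How often such an estimate holds was counted on some computed cases of the class; for further cases it may hold less often.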